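`CCC/[C:4]([CH2:8]CC)=[O+:2]/[O-:5]`

You have two bonds to deal with: H8-O5 forms and H8-C8 breaks, in the reaction as drawn here: `CCC/[C:4]([CH2:8]CC)=[O+:2]/[O-:5]>>CCC/[C:4](=[CH:8]\CC)[O:2][OH:5]`. The step drawn here, read from left to right, is a 1,4-shift of a hydrogen from the syn alkyl group of a carbonyl oxide to its end oxygen. What are you looking at on the left? The reactant `CCC[C:4]([CH2:8]CC)=[O+:2][O-:5]` is a carbonyl oxide: C4 carries two propyl groups and is bound to O2, which has the positive formal charge, while the end oxygen O5 has the negative one. Where does the hydrogen come from? C8 is the methylene carbon of one propyl group, bound to C4, and it bears H8 and an ethyl group. And what is new on the right? In `CC/[CH:8]=[C:4](\CCC)[O:2][OH:5]`, C8-C4 rises to a double bond, C4-O2 drops to a single bond, and O5 bears the former H8, a hydroperoxide group on C4. C8 now bears one hydrogen and the ethyl group, and the product has no formal charges. The geometries come from B3LYP-D3(BJ)/def2-SVP; the barriers, electronic energies in the gas phase, count from the reactant at its lowest located minimum. At B3LYP-D3(BJ)/def2-SVP this step's barrier is 15.8 kcal/mol, at B3LYP-D3(BJ)/def2-TZVP 17.2 kcal/mol: a move by +1.4 kcal/mol. That move has a median of +1.3 kcal/mol in its class (52 steps computed alike) and runs from +0.6 kcal/mol to +1.8 kcal/mol in eight of ten: this step lies inside that span. With the median of the class added, the barrier at B3LYP-D3(BJ)/def2-SVP met the one at B3LYP-D3(BJ)/def2-TZVP within 0.7 kcal/mol in eight of ten or more of the counted steps; the same sum and allowance serve for a next step computed alike. Two distances for this step: 1.4 kcal/mol between its barriers at B3LYP-D3(BJ)/def2-SVP and at B3LYP-D3(BJ)/def2-TZVP as they stand, 0.1 kcal/mol once the median is added (17.1 kcal/mol): the latter is within the allowance. This step belongs to the 52 steps counted.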